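`[CH2:5]=[N+:1]=[N-:6].CCS(=O)(=O)[C:7]#[N:2]>>CCS(=O)(=O)[C:7]1=[N:2][N:6]=[N:1][CH2:5]1`

`COC(=O)[CH:5]=[N+:1]=[N-:6].CCS(=O)(=O)[C:7]#[N:2]>>CCS(=O)(=O)[C:7]1=[N:2][N:6]=[N:1][C@@H:5]1C(=O)OC`

The two reactions shown share their class: either one, taken from left to right as drawn, is a 1,3-dipolar cycloaddition of a diazo compound to a cyano group.

The hydrogen member and the methoxycarbonyl member have the same partner on the left-hand side: a cyano group, C7 triply bonded to N2, with C7 attached to the sulfur of an ethylsulfonyl group. The other molecule on that side is in each case a diazo compound, a chain C5, N1, N6 drawn with two double bonds, a positive formal charge on N1 and a negative one on N6. The right-hand side of each reaction is one molecule with a five-membered ring, running C7, N2, N6, N1, C5 and back to C7, and with no formal charges. Two bonds are new there: C5-C7 and N2-N6. No bond between these atoms is gone altogether as drawn; C5-N1 drops to a single bond, and C7-N2 is a double bond on the right-hand side. The one group that is changed stands on C5. In the hydrogen member C5 carries two hydrogens on both sides. In the methoxycarbonyl member one of these hydrogens is replaced by a methoxycarbonyl group, bonded through its carbonyl carbon directly to C5, on both sides. C5 is itself an atom whose bonds change, so the group sits on such an atom.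

A difference of 1.0 kcal/mol or less is too close to call; above that, the lower reaction energy is the more negative or less positive one; neither kind of energy has structures of its own: structures and harmonic frequencies are those of B3LYP-D3(BJ)/def2-SVP; one definition serves both members: right-hand side less left-hand side, taken between the separate, relaxed molecules of the two sides; the level B3LYP-D3(BJ)/def2-SVP and the gas phase are common to the four reaction energies; the conditions behind a free energy are an ideal gas at 1 atm for each molecule, and 298.15 K; where two molecules become one, the free motion of two is traded for vibration in one, and the entropy so lost puts the reaction energy in free energy above the electronic one.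

Taken in electronic energy, the reaction energy is -22.9 kcal/mol in the hydrogen member's case and -14.0 kcal/mol in the methoxycarbonyl member's; the two differ by 8.9 kcal/mol, with the hydrogen member the lower.

The hydrogen member has a reaction energy of -6.4 kcal/mol in free energy, the methoxycarbonyl member one of 3.0 kcal/mol; the two differ by 9.4 kcal/mol, with the hydrogen member the lower.

Subtracting the hydrogen member's reaction energy from the methoxycarbonyl member's gives the energy of a formal exchange: the methoxycarbonyl member's reaction forwards, the hydrogen member's backwards.

As the kind of energy changes, the hydrogen member's reaction energy shifts by +16.5 kcal/mol, the methoxycarbonyl member's by +17.0 kcal/mol; the difference was +8.9 kcal/mol and becomes +9.4 kcal/mol: a change of 0.5 kcal/mol.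

For this class the count runs over 47 pairs, which draw on 39 reactions: one reaction energy shifts by 17.2 kcal/mol and a pair's difference by 0.5 kcal/mol (median sizes); in eight pairs out of ten the difference changes by 1.3 kcal/mol at most; a lower member can be named in electronic energy in 38 pairs: in free energy the same member is lower in 29, the other in none, and the call is too close in 9; this pair was itself counted.

On a further pair from this class, the difference in electronic energy is kept as the estimate in free energy, with 1.3 kcal/mol either way covering eight cases out of ten; the ranking is kept in 29 of 38 ranked pairs; single reaction energies are shifted at least twice as much, 17.2 kcal/mol against 0.5 kcal/mol in the median; the accuracy of the harmonic treatment is not what these counts test.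

This pair's own difference changes by 0.5 kcal/mol between the two settings, within the rule's 1.3 kcal/mol; the hydrogen member stays the lower member, in electronic energy and in free energy.

How often such an estimate holds was counted on some computed cases of the class; for further cases it may hold less often.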